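Which bonds change in the ring opening `COc1cccc([C@@H:3]2[CH:4]=[CH:8][CH2:1]2)c1>>COc1cccc(/[CH:3]=[CH:4]/[CH:8]=[CH2:1])c1`, and what barrier does the calculation give for it?

C3-C1 has to break, and no bond forms anywhere in this step. C3-C4 rises to a double bond, C8-C1 rises to a double bond, and C4-C8 drops to a single bond. The reactant is a four-membered ring with one double bond and two saturated carbons. One of these two, C3, carries a hydrogen and the methoxyphenyl ring and is a stereocentre as drawn. The other, C1, is a methylene group. C4 and C8 are the two carbons of the ring double bond, each with one hydrogen. The methoxy group stands meta to the point where C3 is attached on the aryl ring, and no bond of that ring changes in this step.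

Cut C3-C1 on the drawing and the ring becomes an open chain running C3, C4, C8, C1. The product shows that chain: C1 is now a terminal methylene, C4 and C8 are joined by the single bond in the middle, and the double bond C3-C4 is drawn trans, with the methoxyphenyl ring on C3. The stereocentre at C3 is gone in the product, where this carbon holds one hydrogen, the methoxyphenyl ring and its double bond to C4. Nothing is added and nothing leaves, so reactant and product are isomers, and neither carries a formal charge. What remains to be asked is how high the barrier of this one step is.

Each number in a solvent rests on single points at the gas-phase geometries, in electronic energy at B3LYP-D3(BJ)/def2-SVP, and is set against the gas phase; the barrier is counted from the minimum at the reactant end of the path; up to 0.5 kcal/mol counts as about the same. The calculation gives this ring opening a barrier of 27.3 kcal/mol in the gas phase. Acetonitrile lowers the barrier by 0.1 kcal/mol in the conductor-like model and raises it by 0.4 kcal/mol in SMD: both count as about the same as in the gas phase. Toluene leaves the barrier unchanged to the tenth of a kcal/mol in the conductor-like model and raises it by 0.5 kcal/mol in SMD: both count as about the same as in the gas phase. In the conductor-like model the barrier comes out about the same in acetonitrile and in toluene: 0.1 kcal/mol apart. Charges are IAO charges. The labelled atoms are the carbons C3, C4, C8 and C1 of the ring as drawn, and at them C3-C1 breaks, C3-C4 and C8-C1 rise to double bonds and C4-C8 drops to a single bond. The labelled atoms bear about as much charge, whatever its sign, at the transition state as at the reactant end of the path. In every 100 steps computed alike whose labelled atoms bear about as much charge, signs aside, at the transition state, acetonitrile in the conductor-like model lowers the barrier in 48, raises it in 17 and leaves it about the same in 35: this step belongs to the 35 with about the same barrier; in SMD acetonitrile leaves this step's barrier about the same.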